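Which bonds are made and broken in the step `C[C:7]#[N+:9][S-:3].C[C:8](c1cccnc1)=[CH2:5]>>C[C:7]1=[N:9][S:3][C@:8](C)(c2cccnc2)[CH2:5]1`, and how does this step stand in its class?

As drawn, from left to right, this step is a 1,3-dipolar cycloaddition of a nitrile sulfide to an alkene.

Two bonds form, C7-C5 and S3-C8. None breaks outright. C5-C8, the double bond of the alkene, drops to a single bond, and C7-N9, drawn triple on the left, is drawn double on the right. The left side holds two molecules. One is the nitrile sulfide, a chain in which C7 bears a methyl group and is bonded to N9, and N9 is bonded to the terminal S3, with a formal positive charge on N9 and a formal negative charge on S3. The other is an alkene: C8 carries a methyl group and a pyridine ring, joined through the ring carbon meta to the ring nitrogen, and C5 is a methylene end with two hydrogens. The right side holds one neutral molecule, with no formal charges. It contains a five-membered ring of one sulfur, one nitrogen and three carbons. In this ring S3 is bonded to N9 and to C8, and C7 is bonded to N9 and to C5. C8 has four different neighbours, S3, C5, a methyl carbon and the pyridine ring, and the product is drawn as one enantiomer with a defined configuration at C8.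

By reaction energy is meant the difference between the separate, relaxed molecules of the two sides; both levels are run on one set of geometries, from B3LYP-D3(BJ)/def2-SVP; electronic energies in the gas phase are used throughout. For this step the calculation gives a reaction energy of -41.5 kcal/mol at M06-2X/def2-TZVP and of -48.0 kcal/mol at ωB97M-V/def2-TZVP; that is a shift of -6.5 kcal/mol. Among the 792 steps counted for this class, the same change of level shifts the reaction energy by -6.0 kcal/mol in the median, by -6.6 kcal/mol to -5.3 kcal/mol in eight of ten; this step is among those counted and lies inside that span. As to a further step of the class, take 6.0 kcal/mol off the value at M06-2X/def2-TZVP, and the result estimates its reaction energy at ωB97M-V/def2-TZVP, with a margin of 0.7 kcal/mol, as far as that span reaches from the median; what the margin covers is the shift's spread among the counted steps, not the error of either level. This step by the rule: -41.5 kcal/mol less 6.0 kcal/mol comes to -47.5 kcal/mol; at ωB97M-V/def2-TZVP the calculation gives -48.0 kcal/mol; 0.5 kcal/mol apart, inside the margin.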